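Where on the path does the transition state of this step lie, and how high does it stand?

Good question, and the drawing is the place to begin. The amine is `C[N:7](C)Cc1cccc(Cl)c1`. Its nitrogen, N7, carries three carbon groups: two methyl groups and a methylene that links it to a benzene ring, and that ring bears a chlorine atom. N7 has no formal charge on the left-hand side. The partner is `N#C[CH2:4][Br:3]`. Its reacting carbon, C4, is a methylene carbon with two hydrogens, and it carries Br3 and a cyano group.

Now put the two sides next to each other: `C[N:7](C)Cc1cccc(Cl)c1.N#C[CH2:4][Br:3]>>C[N+:7](C)(Cc1cccc(Cl)c1)[CH2:4]C#N.[Br-:3]`. The step drawn here, read from left to right, is a Menshutkin reaction (an amine with an alkyl halide). On the right, N7 carries four carbon groups and a formal positive charge, C4 is joined to N7 and to the cyano group, and Br3 stands alone as bromide with a formal negative charge. Two bonds change: N7-C4 forms and C4-Br3 breaks. The methyl groups, the ring and its chlorine keep the same bonds on the two sides of the drawing.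

Before we walk along the path, a word on the energies: barriers are counted from the complex of the two partners; the geometries were optimised in that medium too; unless something else is named they are given in electronic energy, in a conductor-like polarizable continuum model of acetonitrile, at B3LYP-D3(BJ)/ma-def2-SVP (with p functions on hydrogen). Bonds get a measure of their own too: by bond order is meant the Wiberg bond order in the IAO basis.

Now to the path itself. Along the path the bonds change in one stage. Keep your eye on C4 and its two partners, N7 and Br3. On the computed path, 5% into the stretch of the path in which the bonds change, the electronic energy at B3LYP-D3(BJ)/ma-def2-SVP (with p functions on hydrogen) in a conductor-like polarizable continuum model of acetonitrile stands at 2.6 kcal/mol above the complex of the two partners; N7-C4 is 2.57 Å long (bond order 0.07), C4-Br3 is 2.09 Å long (0.85).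

Now your question, in its two parts. Where does the transition state lie? The transition state comes at 40% of the stretch of the path in which the bonds change. How high does it stand? The calculation gives a barrier of 8.0 kcal/mol in electronic energy above the complex of the two partners at B3LYP-D3(BJ)/ma-def2-SVP (with p functions on hydrogen) in a conductor-like polarizable continuum model of acetonitrile. Next to that comes a barrier of 14.7 kcal/mol in electronic energy above the complex of the two partners at ωB97M-V/def2-TZVP//B3LYP-D3(BJ)/ma-def2-SVP (with p functions on hydrogen) in a conductor-like polarizable continuum model of acetonitrile. How far have the bond changes come at that point? Judged by how far the bond changes have come, the transition state is early.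

Return to N7-C4 and C4-Br3. 51% into the stretch of the path in which the bonds change, the electronic energy at B3LYP-D3(BJ)/ma-def2-SVP (with p functions on hydrogen) in a conductor-like polarizable continuum model of acetonitrile stands at 6.8 kcal/mol above the complex of the two partners; N7-C4 is 2.12 Å long (bond order 0.43), C4-Br3 is 2.51 Å long (0.38). In the calculation, at 51% of that stretch the path is not yet at its end: the energy there lies 30.7 kcal/mol above the minimum at the product end of the path. The step comes with a -23.9 kcal/mol reaction energy in electronic energy between the minima at the two ends of the path at B3LYP-D3(BJ)/ma-def2-SVP (with p functions on hydrogen) in a conductor-like polarizable continuum model of acetonitrile.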